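`CC(C)(C)[O-:7].C1CC[CH:1]([Br:9])C1`

Notes for later: what "the barrier" of one saddle point means here. Start with the drawn partners. O7 is the oxygen of `CC(C)(C)[O-:7]`. It carries a formal negative charge and sits on a carbon with three methyl groups. The other partner is `[Br:9][CH:1]1CCCC1`, a ring of five carbons. C1 is the ring carbon that bears Br9 and one hydrogen, and its two neighbours in the ring are methylene carbons. Written out, the step is `CC(C)(C)[O-:7].C1CC[CH:1]([Br:9])C1>>CC(C)(C)[O:7][CH:1]1CCCC1.[Br-:9]`. The new bond is O7-C1, and C1-Br9 breaks.

As drawn, from left to right, this step is a bimolecular nucleophilic substitution of an alkyl halide by an anion.

From the structures alone the forecaster reasoned that the three methyl groups would get in the way of O7 reaching C1. The ring neighbours of C1 were expected to get in the way too. The forecaster reasoned that a well-solvated separated anion would also raise the barrier. A strong nucleophile and a good leaving group should push the other way. The forecaster concluded that the obstacles would outweigh the strong nucleophile. For the whole step the forecaster reasoned that a strong carbon-oxygen bond would replace a weaker carbon-bromine bond. It reasoned that the negative charge would sit more comfortably on bromide than on the oxygen. The forecaster expected the two large groups on the ether oxygen to cost something back. It concluded that the step would run downhill overall.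

Now the convention, which I need before any number: barriers are counted from the separated molecules; unless something else is named they are given in electronic energy, in a conductor-like polarizable continuum model of acetonitrile, at ωB97M-V/def2-TZVP//B3LYP-D3(BJ)/ma-def2-SVP (with p functions on hydrogen); the geometries were optimised in that medium too. The calculation finds a barrier of 6.7 kcal/mol in electronic energy above the separated molecules at ωB97M-V/def2-TZVP//B3LYP-D3(BJ)/ma-def2-SVP (with p functions on hydrogen) in a conductor-like polarizable continuum model of acetonitrile.

The blind forecast of 25.0 kcal/mol for the barrier in electronic energy above the separated molecules at ωB97M-V/def2-TZVP//B3LYP-D3(BJ)/ma-def2-SVP (with p functions on hydrogen) in a conductor-like polarizable continuum model of acetonitrile lies 18.3 kcal/mol over the calculated value.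

That bare electronic figure is where the kinds of energy start. Zero-point energy is the vibrational energy a molecule keeps even at absolute zero, the lowest level of each of its vibrations. With that term included, the step has a barrier of 6.4 kcal/mol in electronic energy with zero-point energy above the separated molecules at ωB97M-V/def2-TZVP//B3LYP-D3(BJ)/ma-def2-SVP (with p functions on hydrogen) in a conductor-like polarizable continuum model of acetonitrile. Enthalpy is next, with a barrier of 6.9 kcal/mol in enthalpy above the separated molecules at ωB97M-V/def2-TZVP//B3LYP-D3(BJ)/ma-def2-SVP (with p functions on hydrogen) in a conductor-like polarizable continuum model of acetonitrile. Then comes free energy, and the step has a barrier of 16.2 kcal/mol in free energy (harmonic, 1 atm) above the separated molecules at ωB97M-V/def2-TZVP//B3LYP-D3(BJ)/ma-def2-SVP (with p functions on hydrogen) in a conductor-like polarizable continuum model of acetonitrile. For the size of that step on the geometry's own level: going from electronic energy to free energy (harmonic, 1 atm) at B3LYP-D3(BJ)/ma-def2-SVP (with p functions on hydrogen) in a conductor-like polarizable continuum model of acetonitrile raises the barrier, counted from the separated molecules, by 9.5 kcal/mol. Changing the treatment of the low modes brings a barrier of 17.9 kcal/mol in free energy (low modes after Grimme, 1 atm) above the separated molecules at ωB97M-V/def2-TZVP//B3LYP-D3(BJ)/ma-def2-SVP (with p functions on hydrogen) in a conductor-like polarizable continuum model of acetonitrile. The standard state is the remaining choice, with a barrier of 14.3 kcal/mol in free energy (harmonic, 1 M) above the separated molecules at ωB97M-V/def2-TZVP//B3LYP-D3(BJ)/ma-def2-SVP (with p functions on hydrogen) in a conductor-like polarizable continuum model of acetonitrile and a barrier of 16.0 kcal/mol in free energy (low modes after Grimme, 1 M) above the separated molecules at ωB97M-V/def2-TZVP//B3LYP-D3(BJ)/ma-def2-SVP (with p functions on hydrogen) in a conductor-like polarizable continuum model of acetonitrile.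

Next, other levels on the same geometries. Keeping the structures of the saddle point and of the minima on both sides as B3LYP-D3(BJ)/ma-def2-SVP (with p functions on hydrogen) gave them, the barrier in electronic energy above the separated molecules in a conductor-like polarizable continuum model of acetonitrile is 5.8 kcal/mol at B3LYP-D3(BJ)/ma-def2-SVP (with p functions on hydrogen), 3.7 kcal/mol at B3LYP-D3(BJ)/def2-TZVP, 6.4 kcal/mol at PBE0-D3(BJ)/def2-TZVP, 7.5 kcal/mol at ωB97X-D/def2-TZVP and 6.7 kcal/mol at ωB97M-V/def2-TZVP.

Where does the step lead? The path ends with a reaction energy of -52.5 kcal/mol in electronic energy between the minima at the two ends of the path at ωB97M-V/def2-TZVP//B3LYP-D3(BJ)/ma-def2-SVP (with p functions on hydrogen) in a conductor-like polarizable continuum model of acetonitrile. The geometry's own level has a reaction energy of -50.6 kcal/mol in electronic energy between the minima at the two ends of the path at B3LYP-D3(BJ)/ma-def2-SVP (with p functions on hydrogen) in a conductor-like polarizable continuum model of acetonitrile. The two sides, taken apart, have a reaction energy of -53.6 kcal/mol in electronic energy between the separate, relaxed molecules of the two sides at ωB97M-V/def2-TZVP//B3LYP-D3(BJ)/ma-def2-SVP (with p functions on hydrogen) in a conductor-like polarizable continuum model of acetonitrile.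

The blind forecast of -20.0 kcal/mol for the reaction energy in electronic energy between the separate, relaxed molecules of the two sides at ωB97M-V/def2-TZVP//B3LYP-D3(BJ)/ma-def2-SVP (with p functions on hydrogen) in a conductor-like polarizable continuum model of acetonitrile lies 33.6 kcal/mol over the calculated value.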